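In `C[Si](C)(C)[C:10](=[CH2:2])/[CH:4]=[CH:8]\[CH:7]=[CH:9]/[CH3:11]>>C[Si](C)(C)/[C:10]([CH3:2])=[CH:4]/[CH:8]=[CH:7]\[CH:9]=[CH2:11]`, how high is the barrier, and how far does that number differ from level to level?

Begin with the bonds that have to be made and broken: H11-C2 forms and H11-C11 breaks. Now walk along the carbon chain from C11 to C2, through C9, C7, C8, C4 and C10. That makes seven carbons, and the hydrogen H11 leaves one end of the chain and arrives on the other. The double bonds answer by moving one place along. C11-C9 rises to a double bond, C7-C8 rises to a double bond and C4-C10 rises to a double bond. C9-C7 drops to a single bond, C8-C4 drops to a single bond and C10-C2 drops to a single bond. Three double bonds stand in the drawn reactant and three in the drawn product. The trimethylsilyl group stays on C10, the methylene end at C2 becomes a methyl group, and the methyl end at C11 becomes a methylene end.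

As drawn, from left to right, this step is a [1,7]-sigmatropic hydrogen shift.

The saddle point of this step and the minima on both sides were optimised at B3LYP-D3(BJ)/def2-SVP. Every other level here is a single point on those geometries. That leaves two things open. How high does the saddle point stand above the reactant? And what does each change of level do to that height?

The level is B3LYP-D3(BJ)/def2-SVP in the gas phase and the energies are given in electronic energy, unless something else is named; a barrier is counted from the reactant at its lowest located minimum.

Take the second question first, one level at a time. To begin, going from B3LYP-D3(BJ)/def2-SVP to PBE0-D3(BJ)/def2-SVP//B3LYP-D3(BJ)/def2-SVP, in electronic energy in the gas phase, lowers the barrier, counted from the reactant at its lowest located minimum, by 1.6 kcal/mol. Next, going from B3LYP-D3(BJ)/def2-SVP to ωB97X-D/def2-SVP//B3LYP-D3(BJ)/def2-SVP, in electronic energy in the gas phase, raises the barrier, counted from the reactant at its lowest located minimum, by 2.9 kcal/mol. Then, going from B3LYP-D3(BJ)/def2-SVP to ωB97M-V/def2-TZVP//B3LYP-D3(BJ)/def2-SVP, in electronic energy in the gas phase, raises the barrier, counted from the reactant at its lowest located minimum, by 7.3 kcal/mol.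

Now the heights themselves, in the same order, with the geometry's own level at the head of the list. The step has a 19.5 kcal/mol barrier in electronic energy above the reactant at its lowest located minimum at B3LYP-D3(BJ)/def2-SVP in the gas phase. Next in line is a 17.9 kcal/mol barrier in electronic energy above the reactant at its lowest located minimum at PBE0-D3(BJ)/def2-SVP//B3LYP-D3(BJ)/def2-SVP in the gas phase. Then comes a 22.4 kcal/mol barrier in electronic energy above the reactant at its lowest located minimum at ωB97X-D/def2-SVP//B3LYP-D3(BJ)/def2-SVP in the gas phase. The list closes with a 26.8 kcal/mol barrier in electronic energy above the reactant at its lowest located minimum at ωB97M-V/def2-TZVP//B3LYP-D3(BJ)/def2-SVP in the gas phase.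

One question is left: how do the two sides of the step compare in energy? The same four levels answer it, in the same order. The calculation has a reaction energy of -3.1 kcal/mol in electronic energy between the separate, relaxed molecules of the two sides at B3LYP-D3(BJ)/def2-SVP in the gas phase. Next comes a reaction energy of -2.9 kcal/mol in electronic energy between the separate, relaxed molecules of the two sides at PBE0-D3(BJ)/def2-SVP//B3LYP-D3(BJ)/def2-SVP in the gas phase. After that stands a reaction energy of -2.0 kcal/mol in electronic energy between the separate, relaxed molecules of the two sides at ωB97X-D/def2-SVP//B3LYP-D3(BJ)/def2-SVP in the gas phase. The list ends with a reaction energy of -1.8 kcal/mol in electronic energy between the separate, relaxed molecules of the two sides at ωB97M-V/def2-TZVP//B3LYP-D3(BJ)/def2-SVP in the gas phase.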